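`C[C@H]1[C@H]([N+](=O)[O-])[C@@:8]2(C)[N:7]=[N:9][C@@H:4]1[N:5]=[N:6]2>>C[C@H]1[C@H]([N+](=O)[O-])[C:8](C)=[N:7][N:9]=[CH:4]1.[N:5]#[N:6]`

`C[C@@H]1[C@@H](C(F)(F)F)[C@:8]2(C)[N:7]=[N:9][C@H:4]1[N:5]=[N:6]2>>C[C@@H]1[C@@H](C(F)(F)F)[C:8](C)=[N:7][N:9]=[CH:4]1.[N:5]#[N:6]`

The two reactions drawn here belong to one class: read from left to right, each is a retro-Diels-Alder loss of dinitrogen from the bridged adduct of an azine and an alkene or allene.

The nitro member and the trifluoromethyl member share one bridged skeleton. Two bridgehead carbons, C8 and C4, are linked by three bridges of two atoms each: N7 and N9 joined by a double bond, N5 and N6 joined likewise, and a pair of saturated ring carbons. C8 carries a methyl group and C4 a hydrogen. In the carbon bridge, the atom bound to C4 also carries a methyl group in both members. In both reactions two bonds break, C8-N6 and N5-C4, and no new bond forms between separate atoms. C8-N7 and C4-N9 each rise to a double bond, N9-N7 drops to a single bond, and N6-N5 rises to a triple bond. The one group that differs stands on the other carbon of the bridge, the atom bound to C8: a nitro group in the nitro member, a trifluoromethyl group in the trifluoromethyl member. This carbon is next to C8, an atom that loses a bond, and keeps all of its own bonds. The products are dinitrogen and a six-membered ring of four carbons and two adjacent nitrogens, which retains both methyl groups and the varied group.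

No lower barrier is named where the two lie within 1.0 kcal/mol; all barriers here come from one level, B3LYP-D3(BJ)/def2-SVP, in the gas phase; the zero of both barriers is the reactant at its lowest located minimum; one set of geometries, from B3LYP-D3(BJ)/def2-SVP, serves both kinds of energy, and the harmonic frequencies come from there too; zero-point-corrected means that the zero-point energy of the harmonic vibrations is added to the electronic energy. For the nitro member the barrier in electronic energy is 8.7 kcal/mol, for the trifluoromethyl member it is 9.8 kcal/mol: the two lie 1.1 kcal/mol apart, and the nitro member has the lower barrier. In the zero-point-corrected energy the calculation gives 6.9 kcal/mol for the nitro member and 8.0 kcal/mol for the trifluoromethyl member; between the two lies a gap of 1.1 kcal/mol, the nitro member being the lower. The change from electronic energy to the zero-point-corrected energy moves the nitro member's barrier by -1.8 kcal/mol and the trifluoromethyl member's by -1.8 kcal/mol: taken as the trifluoromethyl member's barrier less the nitro member's, the gap is +1.1 kcal/mol before the change and after, the same to the tenth. Taking the counted pairs of the class together, 416 pairs of 385 reactions, a single barrier moves by a median of 1.9 kcal/mol, the gap of a pair by a median of 0.1 kcal/mol, signs left aside; eight of ten gaps stay within 0.1 kcal/mol; taken over the 71 pairs whose gap is called in electronic energy: the same order in the zero-point-corrected energy in 59, the other order in none, too close to call in 12; the class's count takes in this pair too. As for a further pair of this class, what the gap is in electronic energy serves as the estimate in the zero-point-corrected energy, and eight of ten stay within 0.1 kcal/mol of that; a single barrier is another matter: its median move, 1.9 kcal/mol, is at least twice the gap's, 0.1 kcal/mol; these numbers are on the change of the kind of energy alone, not on how true the harmonic treatment is. This pair's own move of the gap, 0.0 kcal/mol, lies within the 0.1 kcal/mol that covers eight cases of ten; the nitro member has the lower barrier in electronic energy and in the zero-point-corrected energy alike: the order holds.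

How often such an estimate holds was counted on some computed cases of the class; for further cases it may hold less often.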